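`C1CC[S:7]C1.C[S+:8](C)[CH3:4]`

This whole case comes down to two bonds: S7-C4 forms and C4-S8 breaks. You can see both in the reaction as drawn: `C1CC[S:7]C1.C[S+:8](C)[CH3:4]>>C1CC[S+:7]([CH3:4])C1.C[S:8]C`. As drawn, from left to right, this step is a bimolecular transfer of an alkyl group from an onium salt to a sulfide.

Read the left side with me. The molecule `C1CC[S:7]C1` is a five-membered ring of four carbons and one sulfur, and it carries no formal charge. That ring sulfur is S7. The other molecule, `C[S+:8](C)[CH3:4]`, is a sulfur with three methyl groups on it and a positive formal charge. This charged sulfur is S8, and C4 is the carbon of one of its methyl groups.

Now the right side. In `[CH3:4][S+:7]1CCCC1` the ring is still there, S7 holds C4 as a methyl group, and the positive formal charge stands on S7. The other molecule, `C[S:8]C`, is S8 with its two remaining methyl groups, and it is neutral. Count the carbons on each sulfur: S7 holds two on the left and three on the right, and S8 holds three on the left and two on the right. So one methyl group has changed sulfur, and the formal charge has changed sulfur with it.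

Two conventions come in at this point, and you will need them for everything that comes next. Barriers are counted from the complex of the two partners; unless something else is named they are given in electronic energy, in a conductor-like polarizable continuum model of acetonitrile, at B3LYP-D3(BJ)/ma-def2-SVP (with p functions on hydrogen); the geometries were optimised in that medium too. By bond order is meant the Wiberg bond order in the IAO basis, by charge the IAO charge. The path runs in one stage.

Start at the reactant end and put your eye on C4 and the two sulfur atoms, S7 and S8. In the calculation, 3% into the stretch of the path in which the bonds change, the electronic energy at B3LYP-D3(BJ)/ma-def2-SVP (with p functions on hydrogen) in a conductor-like polarizable continuum model of acetonitrile stands at 5.5 kcal/mol above the complex of the two partners; S7-C4 is 2.82 Å long (bond order 0.06), C4-S8 is 1.90 Å long (0.92).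

Where does the transition state lie? The transition state comes at 50% of the stretch of the path in which the bonds change. How far have the two bonds moved there? At the transition state the two forming and breaking bonds stand, on average, at 50% of their change in bond order; under 40% counts as early and over 60% as late, so it is central; the per cent of the stretch measures something else, the place on the way. How long are S7-C4 and C4-S8 at that place? On the computed path, 50% into the stretch of the path in which the bonds change, the electronic energy at B3LYP-D3(BJ)/ma-def2-SVP (with p functions on hydrogen) in a conductor-like polarizable continuum model of acetonitrile stands at 20.3 kcal/mol above the complex of the two partners; S7-C4 is 2.37 Å long (bond order 0.46), C4-S8 is 2.37 Å long (0.46).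

How high is the barrier itself? The calculation gives a barrier in electronic energy above the complex of the two partners at B3LYP-D3(BJ)/ma-def2-SVP (with p functions on hydrogen) in a conductor-like polarizable continuum model of acetonitrile that comes to 20.3 kcal/mol. Beside that barrier stands a barrier in electronic energy above the complex of the two partners at ωB97M-V/def2-TZVP//B3LYP-D3(BJ)/ma-def2-SVP (with p functions on hydrogen) in a conductor-like polarizable continuum model of acetonitrile that comes to 27.0 kcal/mol.

Now go to the other side of the transition state and stay with S7-C4 and C4-S8. Here the calculation has it that 98% into the stretch of the path in which the bonds change, the electronic energy at B3LYP-D3(BJ)/ma-def2-SVP (with p functions on hydrogen) in a conductor-like polarizable continuum model of acetonitrile stands at 5.6 kcal/mol above the complex of the two partners; S7-C4 is 1.90 Å long (bond order 0.92), C4-S8 is 2.82 Å long (0.06). From the point at 98% of that stretch the energy has 7.7 kcal/mol yet to fall to the minimum at the product end of the path. This step carries a -2.1 kcal/mol reaction energy in electronic energy between the minima at the two ends of the path at B3LYP-D3(BJ)/ma-def2-SVP (with p functions on hydrogen) in a conductor-like polarizable continuum model of acetonitrile.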